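Question: for the step below, how high is the barrier, how long are the two forming bonds at the transition state, and how far has the step come at that point?

The forecaster saw the drawn structures, the bonds that change, the level and the medium, and it saw no number of the calculation. The step as drawn is `[CH:3]#[N+:1][CH2-:7].CC(C)(C)[C:9]#[CH:2]>>CC(C)(C)[C:9]1=[CH:2][CH:3]=[N:1][CH2:7]1`. As drawn, from left to right, this step is a 1,3-dipolar cycloaddition of a nitrile ylide to an alkyne. Partner A is `[CH:3]#[N+:1][CH2-:7]`, which bears N1, C3 and C7, and partner B is `[CH:2]#[C:9]C(C)(C)C`, which bears C2 and C9.

In partner A, C3 carries one hydrogen and is triply bonded to N1. N1 bears the formal positive charge and C7 the formal negative one. In partner B, C2 carries one hydrogen and C9 carries the tert-butyl group, and the two carbons are triply bonded. Two bonds form, C3-C2 and C7-C9. The product is a five-membered ring. In it C3 is doubly bonded to N1, C9 is doubly bonded to C2, and C7 is a ring methylene joined to N1 and C9.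

The forecaster reasoned that the filled orbital of the dipole would meet the empty orbital of the alkyne, since the alkyne carried only an alkyl group. It judged that the electron density of the dipole lay mainly on C7 (probably a mistake, as the highest filled orbital of a nitrile ylide is usually largest on the nitrile carbon, here C3) and that the terminal carbon C2 was the easier alkyne carbon to attack. The forecaster concluded from its premises that the drawn pairing was a mismatch, with what it took for the most nucleophilic atom meeting the less receptive carbon C9. The forecaster expected that supposed mismatch to give the barrier its height above the encounter complex. The forecaster reasoned that the tert-butyl group would push C7 away from C9. C7-C9 should therefore stay the longer of the two forming bonds at the transition state, and C3-C2 should be formed to a greater extent. The forecaster argued that a very reactive dipole and a strongly exothermic step would make the transition state early. Both new bonds would then still be long.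

What does the climb cost? Unless something else is named, barriers are counted from the complex of the two partners and given in electronic energy, in the gas phase, at ωB97M-V/def2-TZVP//B3LYP-D3(BJ)/def2-SVP. In the calculation, each partner pays to reach its shape at the saddle point, and the 9.7 kcal/mol of electronic energy to distort partner A, the 9.2 kcal/mol of electronic energy to distort partner B and the electronic interaction energy of -10.0 kcal/mol between them add up to the barrier of 8.9 kcal/mol in electronic energy above the separated molecules at B3LYP-D3(BJ)/def2-SVP in the gas phase. The calculation then gives a 14.6 kcal/mol barrier above the complex of the two partners, in electronic energy at ωB97M-V/def2-TZVP//B3LYP-D3(BJ)/def2-SVP in the gas phase. The blind forecast of 10.0 kcal/mol for the barrier in electronic energy above the complex of the two partners at ωB97M-V/def2-TZVP//B3LYP-D3(BJ)/def2-SVP in the gas phase came out 4.6 kcal/mol too low. For the step as a whole, the computed figure is a -91.6 kcal/mol reaction energy between the minima at the two ends of the path, in electronic energy at ωB97M-V/def2-TZVP//B3LYP-D3(BJ)/def2-SVP in the gas phase.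

Now the geometry. The optimised saddle point has a single imaginary frequency of 401i cm-1. C3-C2 makes up 57% of the stretching of the two forming bonds in the imaginary mode, and C7-C9 makes up 43% of the stretching of the two forming bonds in the imaginary mode. The same structure has a C3-C2 distance of 2.39 Å at the transition state. The forecast of 2.25 Å for C3-C2 came out 0.14 Å too short, which counts as a hit. For the second forming bond, the structure has a C7-C9 distance of 2.57 Å. The forecast of 2.45 Å for C7-C9 came out 0.12 Å too short, which counts as a hit. Beside these stand a C3-C2 distance of 1.47 Å at the product end of the path and a C7-C9 distance of 1.51 Å.

How far has the step come? By bond order is meant the Wiberg bond order in the IAO basis, by charge the IAO charge, at B3LYP-D3(BJ)/def2-SVP. The forming bonds show a C3-C2 bond order of 0.23 at the transition state and a C7-C9 bond order of 0.20. Within the partners stand a C2-C9 bond order of 2.64 and an N1-C7 bond order of 1.47. Partner A has given up 0.08 e of charge at the transition state, and partner B has taken up 0.08 e of charge at the transition state. The path runs in one stage. C3-C2 and C7-C9 are about equally far along at the transition state, with a synchronicity of 0.99 at the transition state. On average the two forming bonds stand at 20% of their change in bond order at the transition state. The blind forecast that the transition state would be early holds: the saddle point is early.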